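In `FC(F)(F)/[CH:8]=[CH:5]/[CH:9]=[CH2:3].O=C1C=C(F)C(=O)[CH:6]=[CH:1]1>>O=C1C=C(F)C(=O)[C@H:6]2[CH2:3][CH:9]=[CH:5][C@@H:8](C(F)(F)F)[C@@H:1]12`, a trifluoromethyl group sits on C8, one end of the chain C8, C5, C9, C3, and the other end, C3, is a methylene end. In the ring partner, C1 and C6 each carry a neighbouring carbonyl carbon, and the fluorine sits on the other ring double bond. C3-C6 and C8-C1 form as new bonds. C3-C9, C5-C8 and C6-C1 each drop to a single bond, and C9-C5 rises to a double bond. The reacting atoms form a ring of six atoms at the transition state, which is endo.

As drawn, from left to right, this step is a Diels-Alder reaction.

The forecaster reasoned that the trifluoromethyl group would make the diene electron-poor at C8. It reasoned that the two carbonyl groups and the ring fluorine would make the dienophile strongly electron-poor. The forecaster argued that two electron-poor partners would pair less well than a donor-acceptor pair. It expected a wider frontier-orbital gap than for plain butadiene adding to a quinone, and it expected a barrier above that of the most favorable quinone additions. For the overall change, the forecaster reasoned that two pi bonds would become two sigma bonds. The forecaster judged the lost conjugation in the dienophile to be a small cost. The forecaster pictured a relaxed new six-membered ring. It concluded that the step should be downhill in electronic energy.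

Throughout, energies are given in electronic energy at ωB97M-V/def2-TZVP//B3LYP-D3(BJ)/def2-SVP in the gas phase and a barrier is counted from the separated molecules, unless something else is named. The calculation finds a 15.9 kcal/mol barrier at ωB97M-V/def2-TZVP//B3LYP-D3(BJ)/def2-SVP in the gas phase, in electronic energy, above the separated molecules. The blind forecast of 18.0 kcal/mol for the barrier in electronic energy above the separated molecules at ωB97M-V/def2-TZVP//B3LYP-D3(BJ)/def2-SVP in the gas phase turned out 2.1 kcal/mol too high.

With zero-point energy included, the same saddle point carries a 17.6 kcal/mol barrier at ωB97M-V/def2-TZVP//B3LYP-D3(BJ)/def2-SVP in the gas phase, in electronic energy with zero-point energy, above the separated molecules. Going from electronic energy to electronic energy with zero-point energy at B3LYP-D3(BJ)/def2-SVP in the gas phase raises the barrier, counted from the separated molecules, by 1.7 kcal/mol. Enthalpy is the next kind, with a 16.8 kcal/mol barrier at ωB97M-V/def2-TZVP//B3LYP-D3(BJ)/def2-SVP in the gas phase, in enthalpy, above the separated molecules. Going from electronic energy to enthalpy at B3LYP-D3(BJ)/def2-SVP in the gas phase moves the barrier, counted from the separated molecules, by 0.9 kcal/mol: the two values count as about the same. Free energy follows as a 32.0 kcal/mol barrier at ωB97M-V/def2-TZVP//B3LYP-D3(BJ)/def2-SVP in the gas phase, in free energy (harmonic, 1 atm), above the separated molecules. Going from electronic energy to free energy (harmonic, 1 atm) at B3LYP-D3(BJ)/def2-SVP in the gas phase raises the barrier, counted from the separated molecules, by 16.1 kcal/mol. The Grimme treatment of the low modes gives a 32.6 kcal/mol barrier at ωB97M-V/def2-TZVP//B3LYP-D3(BJ)/def2-SVP in the gas phase, in free energy (low modes after Grimme, 1 atm), above the separated molecules.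

The standard state names the reference pressure or concentration to which a free energy refers, a fixed pressure for a gas or a fixed molar concentration for dissolved species. The molar standard state gives a 30.1 kcal/mol barrier at ωB97M-V/def2-TZVP//B3LYP-D3(BJ)/def2-SVP in the gas phase, in free energy (harmonic, 1 M), above the separated molecules. Its Grimme counterpart is a 30.7 kcal/mol barrier at ωB97M-V/def2-TZVP//B3LYP-D3(BJ)/def2-SVP in the gas phase, in free energy (low modes after Grimme, 1 M), above the separated molecules.

Where the step leads comes last. The path ends with a -39.9 kcal/mol reaction energy at ωB97M-V/def2-TZVP//B3LYP-D3(BJ)/def2-SVP in the gas phase, in electronic energy, between the minima at the two ends of the path. The geometry method shows a -36.9 kcal/mol reaction energy at B3LYP-D3(BJ)/def2-SVP in the gas phase, in electronic energy, between the minima at the two ends of the path. The calculation also has a -42.4 kcal/mol reaction energy at ωB97M-V/def2-TZVP//B3LYP-D3(BJ)/def2-SVP in the gas phase, in electronic energy, between the separate, relaxed molecules of the two sides. The blind forecast of -33.0 kcal/mol for the reaction energy in electronic energy between the separate, relaxed molecules of the two sides at ωB97M-V/def2-TZVP//B3LYP-D3(BJ)/def2-SVP in the gas phase turned out 9.4 kcal/mol too high.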